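`C/[CH:4]=[CH:1]\Cl.N#Cc1cccc([C:9](=[O:3])[O:8][OH:10])c1`

I start with what is drawn. In the alkene, C1 carries a chlorine and C4 carries a methyl group. The peracid has its peroxide chain on a ring, and a cyano group sits meta to that chain. O10 is the end oxygen. It bears H10 and it is joined to O8. O8 sits on C9, and C9 also bears O3 as its carbonyl oxygen. Here is the step: `C/[CH:4]=[CH:1]\Cl.N#Cc1cccc([C:9](=[O:3])[O:8][OH:10])c1>>C[C@H:4]1[C@@H:1](Cl)[O:10]1.N#Cc1cccc([C:9]([OH:3])=[O:8])c1`. The step drawn here, read from left to right, is an epoxidation of an alkene by a peracid (the Prilezhaev reaction).

I list the changes. C4-O10, C1-O10 and H10-O3 form. O10-H10 and O10-O8 break. C4-C1 drops to a single bond. O8-C9 rises to a double bond, and C9-O3 drops to a single bond.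

Now what one would expect from these structures. The forecaster reasoned that the alkene would act as the nucleophile. It argued that the methyl group on C4 should help and that the chlorine on C1 should make the double bond a poorer nucleophile. The forecaster thought that the cyano group would make the peroxide oxygen more electrophilic. It judged that these opposing effects should balance in the barrier. The forecaster reasoned that O10-O8 would change before O10-H10. It expected the transfer of H10 to O3 to finish past the saddle point. The forecaster pictured a path in two stages, an oxygen transfer and then a hydrogen shift. The forecaster judged that the transition state would be central.

I turn to the calculation. Two conventions come in here. Energies are given in electronic energy at B3LYP-D3(BJ)/def2-SVP in the gas phase and a barrier is counted from the complex of the two partners, unless something else is named. Bond orders are Wiberg bond orders in the IAO basis.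

I look at O10 and the atoms around it. 2% into the stretch of the path in which the bonds change, the electronic energy at B3LYP-D3(BJ)/def2-SVP in the gas phase stands at 8.2 kcal/mol above the complex of the two partners; C4-O10 is 2.35 Å long (bond order 0.06), C1-O10 is 2.54 Å long (0.05), H10-O3 is 1.74 Å long (0.10), O10-H10 is 0.99 Å long (0.75), O10-O8 is 1.49 Å long (0.91).

Where does the transition state lie? The transition state is reached at 38% of the stretch of the path in which the bonds change. On its position, the blind forecast that the transition state would be central does not hold: early or late is judged here by the bond orders: on average the several forming and breaking bonds have come 27% of their way at the transition state (early under 40%, late over 60%), which makes it early; the place on the way, in per cent of the stretch, is a second measure.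

How high is that point? The climb comes out as a 27.4 kcal/mol barrier in electronic energy above the complex of the two partners at ωB97M-V/def2-TZVP//B3LYP-D3(BJ)/def2-SVP in the gas phase. Along the path itself, the calculation finds an 18.1 kcal/mol barrier in electronic energy above the complex of the two partners at B3LYP-D3(BJ)/def2-SVP in the gas phase. The blind forecast of 16.0 kcal/mol for the barrier in electronic energy above the complex of the two partners at B3LYP-D3(BJ)/def2-SVP in the gas phase came out 2.1 kcal/mol too low.

Do the bonds change together or one after the other? The blind forecast that O10-O8 would change before O10-H10 along the path holds: along the path O10-O8 changes before O10-H10. What about the two new bonds to O10? Along the path C4-O10 changes before C1-O10. C4-O10 is half changed at 44% of the stretch of the path in which the bonds change, and C1-O10 is half changed at 65% of that stretch. And O10-O8 against C1-O10? Along the path O10-O8 changes before C1-O10. And the two bonds at H10? Along the path H10-O3 and O10-H10 change together. As for the shape of the path, the blind forecast that the path would run in two stages does not hold: the path runs in one stage.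

I turn to H10, between O10 and O3. 100% into the stretch of the path in which the bonds change, the electronic energy at B3LYP-D3(BJ)/def2-SVP in the gas phase stands at 30.5 kcal/mol below the complex of the two partners; C4-O10 is 1.44 Å long (bond order 0.91), C1-O10 is 1.67 Å long (0.81), H10-O3 is 1.00 Å long (0.70), O10-H10 is 1.62 Å long (0.15), O10-O8 is 2.35 Å long (0.02). From the point at 100% of that stretch the energy has 26.4 kcal/mol yet to fall to the minimum at the product end of the path. For the step I have a -56.9 kcal/mol reaction energy in electronic energy between the minima at the two ends of the path at B3LYP-D3(BJ)/def2-SVP in the gas phase.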